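`C[N:4]1C[C:2](N)=[CH:3]N[C:9]1=O`

Look at the ring of atoms in which the bonds change: at the saddle point the reacting atoms C2, C3, C9 and N4 form a ring of four atoms. Now place them in the reactant, `C[N:4]1C[C:2](N)=[CH:3]N[C:9]1=O`. You see a six-membered ring. N4 bears a methyl group and is bonded to the carbonyl carbon C9. C2 bears an amino group and is joined to C3 by a double bond.

What has to happen to reach `C[N:4]1C[C@@:2]1(N)[C@H:3]1N[C:9]1=O`? Read it off the two drawings. N4-C9 breaks. N4-C2 forms, and that closes a three-membered ring holding N4, C2 and the methylene carbon between them. C9-C3 forms, and that closes another three-membered ring, made of C3, its neighbouring nitrogen and C9. C2-C3 drops to a single bond and is the link between the two small rings. So one six-membered ring is traded for two three-membered ones in the same step.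

Where do the geometries come from? The saddle point and the minima on both sides of it were optimised at B3LYP-D3(BJ)/def2-SVP, and every other level is a single point on those geometries. Two questions are open for you. How high is the barrier for this exchange of bonds? And how much does that number move when the level changes? Before any energy, note the convention: what follows is electronic energy at B3LYP-D3(BJ)/def2-SVP in the gas phase wherever nothing else is named, with each barrier counted from the minimum at the reactant end of the path.

Start with the barriers, going through the levels one by one. In the calculation, the barrier in electronic energy above the minimum at the reactant end of the path in the gas phase, always with the saddle point and the minima on both sides as optimised at B3LYP-D3(BJ)/def2-SVP, comes to 102.6 kcal/mol at B3LYP-D3(BJ)/def2-SVP, 103.0 kcal/mol at B3LYP/def2-SVP, 101.8 kcal/mol at M06-2X/def2-TZVP and 100.6 kcal/mol at ωB97M-V/def2-TZVP.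

Next, where does the product lie? For a start the calculation gives a 75.1 kcal/mol reaction energy in electronic energy between the minima at the two ends of the path at B3LYP-D3(BJ)/def2-SVP in the gas phase. Then it gives a 74.1 kcal/mol reaction energy in electronic energy between the minima at the two ends of the path at B3LYP/def2-SVP//B3LYP-D3(BJ)/def2-SVP in the gas phase. After that it gives a 67.3 kcal/mol reaction energy in electronic energy between the minima at the two ends of the path at M06-2X/def2-TZVP//B3LYP-D3(BJ)/def2-SVP in the gas phase. To close the round it gives a 68.7 kcal/mol reaction energy in electronic energy between the minima at the two ends of the path at ωB97M-V/def2-TZVP//B3LYP-D3(BJ)/def2-SVP in the gas phase.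

Now the shifts of the barrier, in the same order of levels. By the calculation, set against B3LYP-D3(BJ)/def2-SVP, B3LYP/def2-SVP//B3LYP-D3(BJ)/def2-SVP moves the barrier, counted from the minimum at the reactant end of the path, by 0.5 kcal/mol, which counts as about the same, both in electronic energy in the gas phase. Then, set against B3LYP-D3(BJ)/def2-SVP, M06-2X/def2-TZVP//B3LYP-D3(BJ)/def2-SVP moves the barrier, counted from the minimum at the reactant end of the path, by 0.7 kcal/mol, which counts as about the same, both in electronic energy in the gas phase. Finally, set against B3LYP-D3(BJ)/def2-SVP, ωB97M-V/def2-TZVP//B3LYP-D3(BJ)/def2-SVP lowers the barrier, counted from the minimum at the reactant end of the path, by 1.9 kcal/mol, both in electronic energy in the gas phase.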